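In `O=C1CC[N+:5](=[CH2:4])[N-:9]1` the methylene carbon C4 stands doubly bonded to the positively charged ring nitrogen N5, and the negatively charged ring nitrogen N9, bonded to N5, stands next to the carbonyl carbon of the five-membered ring. In `Clc1cccc(C[C:2]#[CH:8])c1` the triple bond C2-C8 is terminal: C8 carries a hydrogen, and C2 carries a methylene group linked to a benzene ring with a chlorine atom meta to that link. The product is `O=C1CC[N:5]2[CH2:4][C:2](Cc3cccc(Cl)c3)=[CH:8][N:9]12`. The step drawn here, read from left to right, is a 1,3-dipolar cycloaddition of an azomethine imine to an alkyne. C4-C2 and N9-C8 form, so a new five-membered ring closes through N5, C4, C2, C8 and N9, and it shares both nitrogen atoms with the old ring. C4-N5 drops to a single bond, and C2-C8 drops to a double bond.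

The saddle point and the minima on both sides were optimised at B3LYP-D3(BJ)/def2-SVP in the gas phase. Three further levels, B3LYP/def2-SVP, B3LYP/6-31G(d) and M06-2X/6-31G(d), enter as single points on those geometries. How high does the saddle point stand at each of them? What reaction energy does each give? By how much does each barrier differ from the barrier at the level of the optimisation?

As a convention, energies are given in electronic energy at B3LYP-D3(BJ)/def2-SVP in the gas phase and a barrier is counted from the separated molecules, unless something else is named. The starting value for this cycloaddition is a 4.2 kcal/mol barrier in electronic energy above the separated molecules at B3LYP-D3(BJ)/def2-SVP in the gas phase. The first single point yields a 14.0 kcal/mol barrier in electronic energy above the separated molecules at B3LYP/def2-SVP//B3LYP-D3(BJ)/def2-SVP in the gas phase. The same functional with another basis set yields a 12.9 kcal/mol barrier in electronic energy above the separated molecules at B3LYP/6-31G(d)//B3LYP-D3(BJ)/def2-SVP in the gas phase. Another functional on that second basis set gives a 5.7 kcal/mol barrier in electronic energy above the separated molecules at M06-2X/6-31G(d)//B3LYP-D3(BJ)/def2-SVP in the gas phase.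

Now the two ends of the step. The optimised structures have a -62.6 kcal/mol reaction energy in electronic energy between the separate, relaxed molecules of the two sides at B3LYP-D3(BJ)/def2-SVP in the gas phase. The first single point brings a -54.9 kcal/mol reaction energy in electronic energy between the separate, relaxed molecules of the two sides at B3LYP/def2-SVP//B3LYP-D3(BJ)/def2-SVP in the gas phase. The second basis set brings a -54.4 kcal/mol reaction energy in electronic energy between the separate, relaxed molecules of the two sides at B3LYP/6-31G(d)//B3LYP-D3(BJ)/def2-SVP in the gas phase. The other functional brings a -64.0 kcal/mol reaction energy in electronic energy between the separate, relaxed molecules of the two sides at M06-2X/6-31G(d)//B3LYP-D3(BJ)/def2-SVP in the gas phase.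

The barriers can now be set against the level of the optimisation, one single point at a time. For the first single point, going from B3LYP-D3(BJ)/def2-SVP to B3LYP/def2-SVP//B3LYP-D3(BJ)/def2-SVP, in electronic energy in the gas phase, raises the barrier, counted from the separated molecules, by 9.8 kcal/mol. For the second basis set, going from B3LYP-D3(BJ)/def2-SVP to B3LYP/6-31G(d)//B3LYP-D3(BJ)/def2-SVP, in electronic energy in the gas phase, raises the barrier, counted from the separated molecules, by 8.7 kcal/mol (this shift includes the effect of dropping the dispersion correction). For the other functional, going from B3LYP-D3(BJ)/def2-SVP to M06-2X/6-31G(d)//B3LYP-D3(BJ)/def2-SVP, in electronic energy in the gas phase, raises the barrier, counted from the separated molecules, by 1.5 kcal/mol. Outside that comparison, ωB97M-V/def2-TZVP, which benchmarks usually find more accurate, gives this step a barrier of 8.7 kcal/mol and a reaction energy of -60.2 kcal/mol on the same geometries.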